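Question: how high is the barrier for the fragmentation of `[H]/N=C(/C)CC(O)O` into `O=CO` and `C=C(C)N`, and by how much does the number move when the same structures are evaluated at other levels of theory?

Answer: start with the bonds. In the labelled reaction `[H]/[N:9]=[C:1](/C)[CH2:4][CH:6](O)[OH:5]>>O[CH:6]=[O:5].C[C:1]([NH2:9])=[CH2:4]`, O5-H5 breaks and C6-C4 breaks, while N9-H5 forms. The hydrogen H5 leaves the hydroxyl oxygen O5 and ends on the imine nitrogen N9. The carbon C6, which carries both hydroxyl groups, is cut off from the methylene carbon C4. Three bonds adjust their order in the same step. C6-O5 rises to a double bond, which gives the carbonyl group of the acid. C4-C1 rises to a double bond, which gives the alkene end of the amine product. C1-N9 drops to a single bond. The reacting atoms N9, C1, C4, C6, O5 and H5 form a ring of six atoms at the saddle point.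

What does this shuffle of bonds cost, and what does the answer depend on? A convention comes before any energy: barriers are counted from the minimum at the reactant end of the path; unless something else is named they are given in electronic energy, in the gas phase, at B3LYP-D3(BJ)/def2-SVP. The saddle point and the minima on both sides were optimised at that level, and each further level is a single point on those structures.

On its own geometries the calculation finds a barrier of 28.8 kcal/mol in electronic energy above the minimum at the reactant end of the path at B3LYP-D3(BJ)/def2-SVP in the gas phase. The fragmentation ends with a -7.3 kcal/mol reaction energy in electronic energy between the minima at the two ends of the path at B3LYP-D3(BJ)/def2-SVP in the gas phase.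

What is left when the dispersion term is switched off? The climb then comes out as a barrier of 29.4 kcal/mol in electronic energy above the minimum at the reactant end of the path at B3LYP/def2-SVP//B3LYP-D3(BJ)/def2-SVP in the gas phase. For the size of that change, at B3LYP-D3(BJ)/def2-SVP, in electronic energy, the D3(BJ) dispersion term moves the barrier, counted from the minimum at the reactant end of the path, by 0.6 kcal/mol, which counts as about the same. The two ends of the path are then separated by a -8.2 kcal/mol reaction energy in electronic energy between the minima at the two ends of the path at B3LYP/def2-SVP//B3LYP-D3(BJ)/def2-SVP in the gas phase.

What does the third level make of the same structures? Here the computed result is a barrier of 34.8 kcal/mol in electronic energy above the minimum at the reactant end of the path at M06-2X/def2-TZVP//B3LYP-D3(BJ)/def2-SVP in the gas phase, and the products are reached with a -3.1 kcal/mol reaction energy in electronic energy between the minima at the two ends of the path at M06-2X/def2-TZVP//B3LYP-D3(BJ)/def2-SVP in the gas phase. As for the shift, set against B3LYP-D3(BJ)/def2-SVP, M06-2X/def2-TZVP//B3LYP-D3(BJ)/def2-SVP raises the barrier, counted from the minimum at the reactant end of the path, by 5.9 kcal/mol, both in electronic energy in the gas phase.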